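Look at the reacting atoms and at what sits on them in the drawing: `C[CH2:3][C@H:2](C(F)(F)F)[O:1][CH:8]=[O:6]>>C/[CH:3]=[CH:2]\C(F)(F)F.[O:1]=[CH:8][OH:6]`. The step drawn here, read from left to right, is an ester pyrolysis (syn elimination of an acid from a carboxylic or carbonic ester).

On the left you have one molecule, `C[CH2:3][C@@H:2]([O:1][CH:8]=[O:6])C(F)(F)F`, a formate ester. Which groups sit at its reacting atoms? C2 carries the trifluoromethyl group and the ester oxygen O1, and it is a stereocentre as drawn. C3, right next to it, is a methylene carbon bearing a methyl group, and H3 is one of its two hydrogens. O1 is joined to C8, the formyl carbon, and O6 is the carbonyl oxygen on C8.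

What do you find on the right? Two molecules. The first, `C/[CH:3]=[CH:2]\C(F)(F)F`, is an alkene with the methyl group on C3 and the trifluoromethyl group on C2, the two drawn cis across the C3-C2 double bond. The second, `[O:1]=[CH:8][OH:6]`, is formic acid: O1 is its carbonyl oxygen, and O6 is its hydroxyl oxygen, carrying the former H3.

Which bond is new? H3-O6 forms. Which bonds are gone? H3-C3 breaks, and C2-O1 breaks. What happens to the bonds that remain between the reacting atoms? C3-C2 rises to a double bond, O1-C8 rises to a double bond, and C8-O6 drops to a single bond.

In this class one molecule becomes two; the geometries, the harmonic frequencies and the energies all come from one level, B3LYP-D3(BJ)/def2-SVP in the gas phase; for both reaction energies the reactant side's energy is taken off the product side's: a difference between the separate, relaxed molecules of the two sides; 298.15 K, every species an ideal gas at 1 atm. This step has an electronic reaction energy of 20.9 kcal/mol; in free energy it stands at 5.5 kcal/mol: a correction of -15.4 kcal/mol. One molecule ends as two, so vibration has turned into free motion: the entropy term alone comes to -12.9 kcal/mol; zero-point energy and thermal enthalpy make up the other -2.5 kcal/mol of the correction. Over 8,144 computed steps of every class in which one molecule becomes two (up to 24 non-hydrogen atoms), around a median of -15.1 kcal/mol, four in five of the corrections lie from -17.1 kcal/mol to -13.3 kcal/mol; where no class is known, take 15.1 kcal/mol off the electronic reaction energy and keep a margin of 2.0 kcal/mol. The margin is too narrow for some kinds of splitting, though, which take off about 18 kcal/mol. In this one class 226 steps are counted: median correction -14.9 kcal/mol, four fifths of them between -15.9 kcal/mol and -14.0 kcal/mol; this step lies inside that range. The class's rule gives a further step's reaction energy in free energy as its electronic reaction energy less 14.9 kcal/mol, give or take 1.0 kcal/mol, that range's farthest reach from its median; both margins are on the correction between the two kinds of energy, neither on the level's own error. Worked on this step, the rule by the count of molecules gives 5.8 kcal/mol; computed: 5.5 kcal/mol; 0.3 kcal/mol apart, inside the count's margin of 2.0 kcal/mol. By the class's rule the estimate is 20.9 kcal/mol less 14.9 kcal/mol, or 6.0 kcal/mol: a gap of 0.5 kcal/mol to the computed 5.5 kcal/mol, inside that rule's margin of 1.0 kcal/mol; the nearer estimate is the coarser one.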